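`c1coc(/[CH:7]=[CH:2]/[CH:5]=[CH2:9])c1.FC(F)[CH:6]=[O:3]>>FC(F)[C@H:6]1[C@H:7](c2ccco2)[CH:2]=[CH:5][CH2:9][O:3]1`

`C1CC1/[CH:7]=[CH:2]/[CH:5]=[CH2:9].FC(F)[CH:6]=[O:3]>>FC(F)[C@H:6]1[C@H:7](C2CC2)[CH:2]=[CH:5][CH2:9][O:3]1`

The two reactions shown share their class: either one, taken from left to right as drawn, is a hetero-Diels-Alder reaction of a diene with a heterodienophile.

What stays the same in both reactions is the aldehyde on the left-hand side, with its difluoromethyl group on the carbonyl carbon C6 and its oxygen O3. The four-carbon chain C9, C5, C2, C7 is also common to both, drawn with a double bond at each end. The left-hand side of each reaction holds two separate molecules, this chain with its group and the aldehyde. The right-hand side holds one molecule, a six-membered ring made of O3, C6, C7, C2, C5 and C9. That ring has two bonds the left-hand side lacks: C7-C6 forms, and C9-O3 forms. C6-O3 drops to a single bond, C7-C2 drops to a single bond, C5-C9 drops to a single bond, and C2-C5 rises to a double bond. One group is changed from one reaction to the other: the 2-furyl member carries a 2-furyl group, the cyclopropyl member a cyclopropyl group. On both sides of each reaction that group sits directly on C7, an atom whose bonds change. On the left-hand side C7 is the end of the chain; on the right-hand side it is a ring carbon next to C6.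

The structures of reactants and products were optimised once, at B3LYP-D3(BJ)/def2-SVP, and both levels use them; a reaction energy is, for both members, the difference between the separate, relaxed molecules of the two sides, left-hand side subtracted from right-hand side; what is compared throughout is the electronic reaction energy in the gas phase; lower means more negative or less positive, and a lower member is named only where the two differ by more than 1.0 kcal/mol.

For the reaction energy at B3LYP-D3(BJ)/def2-SVP the calculation returns -25.4 kcal/mol for the 2-furyl member and -31.5 kcal/mol for the cyclopropyl member: a difference of 6.1 kcal/mol, and the cyclopropyl member lies lower.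

The reaction energies at ωB97M-V/def2-TZVP are -27.7 kcal/mol (the 2-furyl member) and -31.4 kcal/mol (the cyclopropyl member): a difference of 3.7 kcal/mol, and the cyclopropyl member lies lower.

Subtracting the 2-furyl member's reaction energy from the cyclopropyl member's gives the energy of a formal exchange: the cyclopropyl member's reaction forwards, the 2-furyl member's backwards.

The 2-furyl member's reaction energy shifts by -2.3 kcal/mol between B3LYP-D3(BJ)/def2-SVP and ωB97M-V/def2-TZVP; the cyclopropyl member's shifts by +0.1 kcal/mol; that takes the difference from -6.1 kcal/mol to -3.7 kcal/mol: a change of 2.4 kcal/mol.

For 1,499 counted pairs from 1,358 reactions of the class, 0.5 kcal/mol is the median size of a difference's change, 1.3 kcal/mol that of a reaction energy's shift; in eight pairs out of ten the change is 1.3 kcal/mol or less; ranking is possible at B3LYP-D3(BJ)/def2-SVP for 1,075 pairs: at ωB97M-V/def2-TZVP the ranking comes out the same in 960, opposite in 2, too close to call in 113; the pairs counted for the class include this pair.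

On a further pair from this class, take the difference at ωB97M-V/def2-TZVP to be its value at B3LYP-D3(BJ)/def2-SVP: within 1.3 kcal/mol of that value eight times out of ten; the ranking is kept in 960 of 1,075 ranked pairs; one reaction energy alone shifts by 1.3 kcal/mol in the median, at least double the 0.5 kcal/mol of a difference; agreement between the two settings is counted; the accuracy of either level is a separate matter.

Held against that rule, this pair's difference changes by 2.4 kcal/mol, outside the rule's 1.3 kcal/mol; and the cyclopropyl member keeps the lower reaction energy from B3LYP-D3(BJ)/def2-SVP to ωB97M-V/def2-TZVP.

How often such an estimate holds was counted on some computed cases of the class; for further cases it may hold less often.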